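What are the barrier and the lengths of the two changing bonds at the transition state of the step `C1[C@H](CC[C@H](NC(=O)c2cc3c(cccc3)cc2)C1)CC[N:8](CCC[CH2:3][Br:4])[C@@H]1Cc2c(nc(s2)N)CC1>>c1c2ccccc2ccc1C(N[C@H]1CC[C@@H](CC1)CC[N+:8]1([CH2:3]CCC1)[C@H]1CCc2nc(sc2C1)N)=O.[Br-:4]`?

The forecaster could see the structures, the level, the medium and the bonds that change, but it could see no number of the calculation. The reactant carries a chain of four carbons on its tertiary nitrogen, with bromine on the last carbon. The product holds a five-membered ring with a positive charge on its nitrogen, and bromide stands apart as an anion. N8-C3 forms and C3-Br4 breaks. As drawn, the step is a ring closure in which an amine expels bromide from its own chain.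

The forecaster reasoned that the lone pair of N8 would attack C3 opposite bromine. It reasoned that a neutral molecule giving a charge-separated ion pair in the gas phase would have only internal electrostatics for support. It expected this to raise the barrier and to make the transition state late. The forecaster thought that nitrogen with its three alkyl substituents was a good nucleophile and that bromide was a good leaving group, so the barrier should come down. The tether should keep N8 close to C3, and the forecaster expected only a few rotors to freeze. It judged the bending at C3 to be slight. It expected the departing bromide to stay near the developing ammonium centre and to gain attraction from it. The forecaster guessed a value for the free energy barrier on these lines. It expected C3-Br4 in the transition structure to be stretched well beyond a normal bond, and it expected N8-C3 to be somewhat longer than its final value.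

OrbMol v2 (a neural network potential) supplied the geometries and energies. Gas-phase free energy (low modes after Grimme, at 298 K and 1 atm) is meant, counted from the reactant-side minimum.

The height comes first: the ring closure has a barrier that comes to 24.3 kcal/mol, and the blind guess of 25.0 kcal/mol for the barrier was 0.7 kcal/mol too high. The balance of the step is a reaction energy that comes to -4.9 kcal/mol between the path's two minima, with the products together as an ion pair. The path was traced from one starting conformer.

Now the geometry. The reactant has C3-Br4 at 1.95 Å in the path's first minimum, and the product has an N8-C3 separation of 1.54 Å at the product end of the path. GFN2-xTB gave the bond orders, of Wiberg's kind. The saddle point carries an N8-C3 bond order of 0.34 in the transition structure and a C3-Br4 bond order of 0.53.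

The same structure has C3-Br4 measuring 2.52 Å in the transition structure. The guess of 2.55 Å for C3-Br4 proved 0.03 Å too long.

On the other bond, the optimised saddle point shows N8-C3 of length 2.04 Å at the transition state, and the guess of 2.05 Å for N8-C3 ended up 0.01 Å too long. The potential was built to copy ωB97M-V with def2-TZVPD.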